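Both paths start from the same two molecules, the azide `Fc1cccc([N:4]=[N+:3]=[N-:6])c1` and the alkene `CS(=O)(=O)/[CH:7]=[CH:9]/C`. The azide is a chain of three nitrogens: N4 carries the fluorinated aryl ring, N3 is the central atom with a formal positive charge, and N6 is the terminal atom with a formal negative charge. The alkene has two carbons joined by a double bond: C7 carries the methylsulfonyl group and C9 a methyl group. Each path joins the two ends of the azide chain to the two alkene carbons. Two bonds form on each path, a five-membered ring of three nitrogens and two carbons closes, and C7-C9 and N3-N4 each drop to a single bond.

The paths part over which nitrogen goes to which carbon. On the terminal-nitrogen path, `Fc1cccc([N:4]=[N+:3]=[N-:6])c1.CS(=O)(=O)/[CH:7]=[CH:9]/C>>CS(=O)(=O)[C@H:7]1[N:6]=[N:3][N:4](c2cccc(F)c2)[C@@H:9]1C`, N4-C9 and N6-C7 form, and the atoms run C7, N6, N3, N4, C9 around the ring of `C[C@@H]1[C@@H](S(C)(=O)=O)N=NN1c1cccc(F)c1`. On the substituted-nitrogen path, `Fc1cccc([N:4]=[N+:3]=[N-:6])c1.CS(=O)(=O)/[CH:7]=[CH:9]/C>>CS(=O)(=O)[C@H:7]1[N:4](c2cccc(F)c2)[N:3]=[N:6][C@@H:9]1C`, the pairs are exchanged: N4-C7 and N6-C9 form, and the atoms run C7, N4, N3, N6, C9 around the ring of `C[C@H]1N=NN(c2cccc(F)c2)[C@@H]1S(C)(=O)=O`. What does each transition state look like? How high does each one stand above the separated molecules? Which of the two pairings has the smaller barrier, and in what else do the two transition states differ?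

The calculation locates N4-C9 at 2.15 Å and N6-C7 at 2.18 Å at the transition state of the methylsulfonyl-bearing carbon at terminal nitrogen path. Progress along a new bond is counted in bond order, and by bond order is meant the Wiberg bond order in the IAO basis, at B3LYP-D3(BJ)/def2-SVP. N4-C9 stands at 33% of its change in bond order at the transition state of the methylsulfonyl-bearing carbon at terminal nitrogen path, and N6-C7 stands at 34% of its change in bond order.

The optimised structure on the other route has N4-C7 at 2.13 Å and N6-C9 at 2.00 Å at the transition state of the methylsulfonyl-bearing carbon at substituted nitrogen path. N4-C7 stands at 35% of its change in bond order, and N6-C9 stands at 45% of its change in bond order.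

With both saddle points described, their heights are the next question. For the energies that come now, unless something else is named, barriers are counted from the separated molecules and given in electronic energy, in the gas phase, at ωB97M-V/def2-TZVP//B3LYP-D3(BJ)/def2-SVP. The two routes share their reactants, and the gap between them is stated directly. Going from the methylsulfonyl-bearing carbon at substituted nitrogen path to the methylsulfonyl-bearing carbon at terminal nitrogen path lowers the barrier in electronic energy above the separated molecules at ωB97M-V/def2-TZVP//B3LYP-D3(BJ)/def2-SVP in the gas phase by 1.5 kcal/mol, from 20.0 kcal/mol to 18.5 kcal/mol. On that gap, the methylsulfonyl-bearing carbon at terminal nitrogen path is favoured over the methylsulfonyl-bearing carbon at substituted nitrogen path, of the paths computed.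

What sets the two transition states apart? The new bonds come next, one route at a time. N4-C9 at the transition state of the methylsulfonyl-bearing carbon at terminal nitrogen path, 2.15 Å, and N6-C7, 2.18 Å, are about the same. In terms of bond order on the same route, N6-C7 and N4-C9 are about equally far along at the transition state of the methylsulfonyl-bearing carbon at terminal nitrogen path. On the other route, N6-C9 at the transition state of the methylsulfonyl-bearing carbon at substituted nitrogen path, 2.00 Å, is shorter than N4-C7, 2.13 Å.

Where do the two saddle points stand between reactants and products? The transition state is early in both paths.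

And what of the two ring products themselves? For the relaxed structures, the reaction energy in electronic energy between the separate, relaxed molecules of the two sides at ωB97M-V/def2-TZVP//B3LYP-D3(BJ)/def2-SVP in the gas phase on the methylsulfonyl-bearing carbon at substituted nitrogen path, -30.6 kcal/mol, and that on the methylsulfonyl-bearing carbon at terminal nitrogen path, -31.4 kcal/mol, are about the same.

A second pair of barriers comes with the geometries themselves: the barrier in electronic energy above the separated molecules at B3LYP-D3(BJ)/def2-SVP in the gas phase on the methylsulfonyl-bearing carbon at substituted nitrogen path, 11.8 kcal/mol, and that on the methylsulfonyl-bearing carbon at terminal nitrogen path, 11.3 kcal/mol, are about the same.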